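In `C=C/C=C/[c:2]1o[cH:4][cH:3][cH:6]1.COC(=O)C[CH:7]=[O:9]>>C=C/C=C/[C@@:2]12O[C@@H:4]([CH:3]=[CH:6]1)[O:9][C@H:7]2CC(=O)OC`, two molecules meet. C2 belongs to a five-membered ring that holds one oxygen; it is bonded to that ring oxygen and carries the dienyl chain, a run of four carbons with two double bonds. C4 is the other carbon bonded to the ring oxygen, and it carries a hydrogen. C6 and C3 complete the ring, which as drawn has its double bonds at C2-C6 and C3-C4. In the second molecule, C7 is an aldehyde carbon: it is double-bonded to O9, carries a hydrogen, and is attached to a methylene group that leads to the methyl ester group.

Two bonds form in the step: C2-C7 and C4-O9. C6-C3 rises to a double bond. C2-C6 drops to a single bond, C3-C4 drops to a single bond, and C7-O9 drops to a single bond. As drawn, from left to right, this step is a hetero-Diels-Alder reaction of a diene with a heterodienophile.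

The saddle point and the minima on both sides were optimised at B3LYP-D3(BJ)/def2-SVP. At the saddle point the reacting atoms C2, C6, C3, C4, O9 and C7 form a ring of six atoms, and the shape is endo. Two questions are open for this one saddle point. How high does it stand above the separated molecules? And how far does that number differ from level to level while the structures stay as they are?

The setting, unless another is named: electronic energy, B3LYP-D3(BJ)/def2-SVP, the gas phase, with a barrier measured from the separated molecules. For this step the calculation finds a barrier of 22.7 kcal/mol in electronic energy above the separated molecules at B3LYP-D3(BJ)/def2-SVP in the gas phase. Across the whole step comes a reaction energy of 8.7 kcal/mol in electronic energy between the separate, relaxed molecules of the two sides at B3LYP-D3(BJ)/def2-SVP in the gas phase.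

Three further levels enter as single points on those structures. The series opens with a barrier of 19.9 kcal/mol in electronic energy above the separated molecules at M06-2X/6-31G(d)//B3LYP-D3(BJ)/def2-SVP in the gas phase. Its counterpart for the whole step is a reaction energy of 0.3 kcal/mol in electronic energy between the separate, relaxed molecules of the two sides at M06-2X/6-31G(d)//B3LYP-D3(BJ)/def2-SVP in the gas phase. With B3LYP-D3(BJ)/def2-SVP as the reference, M06-2X/6-31G(d)//B3LYP-D3(BJ)/def2-SVP gives a barrier, counted from the separated molecules, that is 2.8 kcal/mol lower, in electronic energy in the gas phase.

The next single point yields a barrier of 21.9 kcal/mol in electronic energy above the separated molecules at PBE0-D3(BJ)/def2-TZVP//B3LYP-D3(BJ)/def2-SVP in the gas phase. Beside it stands a reaction energy of 4.6 kcal/mol in electronic energy between the separate, relaxed molecules of the two sides at PBE0-D3(BJ)/def2-TZVP//B3LYP-D3(BJ)/def2-SVP in the gas phase. With B3LYP-D3(BJ)/def2-SVP as the reference, PBE0-D3(BJ)/def2-TZVP//B3LYP-D3(BJ)/def2-SVP moves the barrier, counted from the separated molecules, by no more than 0.8 kcal/mol, in electronic energy in the gas phase: the two values count as about the same.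

The series closes with a barrier of 26.2 kcal/mol in electronic energy above the separated molecules at ωB97X-D/def2-TZVP//B3LYP-D3(BJ)/def2-SVP in the gas phase. For the whole step there is a reaction energy of 7.0 kcal/mol in electronic energy between the separate, relaxed molecules of the two sides at ωB97X-D/def2-TZVP//B3LYP-D3(BJ)/def2-SVP in the gas phase. With B3LYP-D3(BJ)/def2-SVP as the reference, ωB97X-D/def2-TZVP//B3LYP-D3(BJ)/def2-SVP gives a barrier, counted from the separated molecules, that is 3.5 kcal/mol higher, in electronic energy in the gas phase.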